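`C[N:4]1[CH2:5][C@:9](C)(c2cccc(C(F)(F)F)c2)[C:6]1=O`

Bonds to break: C9-C6 and C5-N4, both in the ring of the reactant, in `C[N:4]1[CH2:5][C@:9](C)(c2cccc(C(F)(F)F)c2)[C:6]1=O>>C[N:4]=[C:6]=O.C[C:9](c1cccc(C(F)(F)F)c1)=[CH2:5]`. In the same step C9-C5 rises to a double bond and N4-C6 rises to a double bond, and the one ring opens into two separate molecules. As drawn, from left to right, this step is a [2+2] cycloreversion of a beta-lactam to an alkene and an isocyanate.

Notes on the drawing. The ring has four members. N4 carries a methyl group and C5 is a plain methylene. C6 is the carbonyl carbon, and it keeps its oxygen through the step. C9 is the stereocentre: it carries a methyl group and a phenyl ring with a trifluoromethyl group at the meta position.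

Open questions. How long are the two breaking bonds at the saddle point? How far has each one come there? Does anything sit between the ring and the two molecules?

Starting lengths: the reactant has a C9-C6 distance of 1.56 Å at the reactant end of the path and a C5-N4 distance of 1.46 Å. The optimised saddle point has C9-C6 at 1.97 Å and C5-N4 at 2.15 Å at the transition state.

Now the bonding. By bond order is meant the Wiberg bond order in the IAO basis, by charge the IAO charge, at B3LYP-D3(BJ)/def2-SVP. The two breaking bonds show a C9-C6 bond order of 0.38 at the transition state and a C5-N4 bond order of 0.28. The two bonds gaining double-bond character show a C9-C5 bond order of 1.32 and an N4-C6 bond order of 1.54. C9-C6 stands at 56% of its change in bond order, and C5-N4 stands at 71% of its change in bond order. The two breaking bonds have made 64% of their change in bond order on average, and the saddle point has a synchronicity of 0.89 at the transition state.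

Where does that put the saddle point between reactant and product? This is a late transition state. As for anything in between, the path has a single stage.

What happens to the charge on N4 as it parts from C5? The calculation has N4 with a charge of -0.19 e at the reactant end of the path, and then N4 with a charge of -0.39 e at the transition state.

Now the energy, for which one convention holds: the level is PBE0-D3(BJ)/def2-TZVP//B3LYP-D3(BJ)/def2-SVP in the gas phase, the energies are given in free energy (harmonic, 1 atm) and a barrier is counted from the minimum at the reactant end of the path, unless something else is named. How high is the climb? It comes out as a 54.4 kcal/mol barrier at PBE0-D3(BJ)/def2-TZVP//B3LYP-D3(BJ)/def2-SVP in the gas phase, in free energy (harmonic, 1 atm), above the minimum at the reactant end of the path. And where does the step end? Computed for the two molecules, the end point is a reaction energy of 7.9 kcal/mol at PBE0-D3(BJ)/def2-TZVP//B3LYP-D3(BJ)/def2-SVP in the gas phase, in free energy (harmonic, 1 atm), between the minima at the two ends of the path.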